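The forecaster had the drawn structures, the list of bonds that change, and the method to be used. It had no geometry of the saddle point and no energy. The reactant is `CC(CN)C(O)O`, a carbon chain whose end carbon bears two hydroxyl groups. The products are `O=CO` and `CCCN`. With labels the step is `C[CH:1](CN)[CH:2](O)[OH:5]>>O[CH:2]=[O:5].C[CH2:1]CN`. Between reactant and products C2-C1 breaks, O5-H5 breaks and C1-H5 forms. The bond C2-O5 rises to a double bond. The four atoms C1, C2, O5 and H5 make up a ring of four at the transition state.

The forecaster reasoned that so tight a ring would force an acute angle at the migrating hydrogen and poor orbital overlap. It expected the hydrogen to carry protic character toward a carbon that would be building up negative charge. The forecaster thought that C2 would take on cationic character, and that the two oxygens on it could stabilise this. In the forecaster's view the second hydroxyl group on C2 should bring the barrier somewhat below the worst cases of such four-centre hydrogen shifts. The forecaster judged the methyl and aminomethyl groups on C1 to be spectators. It reasoned that the bonds traded would roughly balance, so that the barrier should be set mainly by the four-centre arrangement. The forecaster expected a C2-C1 distance stretched well beyond a normal single bond. It expected the forming C1-H5 bond to be noticeably long still. The forecaster concluded that both principal changes would be about equally incomplete and that the transition state should be central.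

The saddle point and the energies are the RGD1 data set's: electronic energies at B3LYP-D3/TZVP in the gas phase, each side as the set optimised it, each molecule on its own. The set assigned the saddle point to this reaction with a trained classifier and reports no path followed from it at a DFT level. Bond orders (Wiberg, IAO basis) and IAO charges are ours, at B3LYP-D3(BJ)/def2-SVP on the set's geometries.

At the saddle point the calculation gives C1-H5 at 1.49 Å and O5-H5 at 1.22 Å and C2-C1 at 2.21 Å at the transition state. The bond orders that go with these distances are a bond order of 0.28 for C1-H5, a bond order of 0.38 for O5-H5 and a bond order of 0.33 for C2-C1. For the carbon-oxygen bond of the ring the calculation gives a bond order of 1.17 for C2-O5. On the two breaking bonds: the bond order of O5-H5 at the transition state, 0.38, and that of C2-C1, 0.33, are about the same. The charges on the ring atoms come out as a charge of 0.33 e on H5 at the transition state, a charge of -0.60 e on O5 and a charge of 0.43 e on C2. On the carbon that receives the hydrogen the calculation finds a charge of -0.35 e on C1. On how far each bond has come: C1-H5 has made 30% of its change in bond order, and O5-H5 has made 57% of its change in bond order. For the carbon-carbon bond, C2-C1 has made 65% of its change in bond order. The breaking of C2-C1 is thus further along than the forming of C1-H5, whereas the forecaster had expected the two changes to be about equally incomplete. Over all three, the three forming and breaking bonds have made 51% of their change in bond order on average.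

Now the energies. The calculation gives a barrier above the reactant that comes to 73.3 kcal/mol. For the balance of the two sides it gives a reaction energy that comes to 2.7 kcal/mol. For the way back it gives a 70.6 kcal/mol reverse barrier above the separate products.

That leaves the four items of the forecast. On the forming bond to hydrogen: the blind forecast of 1.45 Å for C1-H5 at the transition state came out 0.04 Å too short, which counts as a hit. On the breaking carbon-carbon bond: the forecast of 2.05 Å for C2-C1 came out 0.16 Å too short. On the position of the transition state: the blind forecast that the transition state would be central holds: the transition state is central. On the energy: the blind forecast of 68.0 kcal/mol for the barrier came out 5.3 kcal/mol too low.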